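Let us put the step on the board: `C[C@:4]1([C@@H:8](C)[OH:5])O[CH2:1]1>>C[C@:4]1([OH:5])O[CH2:1][C@H:8]1C`. The forecaster's first thought on seeing these structures was that two groups would trade places between the adjacent carbons C4 and C8 in a single four-centre event.

Let us read the drawing slowly. On the left, C4 carries a methyl group, the ring oxygen, the methylene carbon C1 and C8. C8 carries a methyl group, a hydrogen and the hydroxyl oxygen O5. C4, C1 and the ring oxygen make a three-membered ring. On the right, O5 stands on C4, and C4, C8, C1 and the ring oxygen make a four-membered ring. C8-C1 forms and C4-O5 forms; C4-C1 breaks and C8-O5 breaks. The ring oxygen keeps both of its bonds.

Now we follow the forecaster's reasoning from that drawing. The forecaster reasoned that two sigma bonds would have to be partly broken at once. It reasoned that the migrating groups would pass over the bond joining C4 and C8 with poor overlap. The forecaster expected a barrier above that of ordinary pericyclic steps. It thought the methyl groups on C4 and C8 would lower that barrier somewhat.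

For the geometry, the forecaster pictured C1 roughly bridging C4 and C8. It expected C4-C1 to be slightly shorter than C8-C1 at the transition state. The forecaster argued that the three-membered and the four-membered ring should cost about the same. It judged that the step would be close to thermoneutral. It concluded that the transition state should sit roughly midway between the two ends, neither early nor late.

Now we turn to the calculation, one item at a time. The optimised structure is a transition state with a single imaginary frequency of 878i cm-1. The reacting atoms form a ring of four atoms there: C1, C4, O5 and C8. Which bonds carry that motion? Of the stretching of the four forming and breaking bonds in the imaginary mode, C4-O5 makes up 38%, and of the stretching of the four forming and breaking bonds in the imaginary mode, C4-C1 makes up 29%. For the remaining pair, of the stretching of the four forming and breaking bonds in the imaginary mode, C8-O5 makes up 19%, and of the stretching of the four forming and breaking bonds in the imaginary mode, C8-C1 makes up 14%.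

How high is the climb to this point? We need the convention on the board: the level is ωB97M-V/def2-TZVP//B3LYP-D3(BJ)/def2-SVP in the gas phase and the energies are given in electronic energy, unless something else is named; a barrier is counted from the minimum at the reactant end of the path. For this exchange the calculation gives a barrier of 97.8 kcal/mol in electronic energy above the minimum at the reactant end of the path at ωB97M-V/def2-TZVP//B3LYP-D3(BJ)/def2-SVP in the gas phase. The blind forecast of 62.0 kcal/mol for the barrier in electronic energy above the minimum at the reactant end of the path at ωB97M-V/def2-TZVP//B3LYP-D3(BJ)/def2-SVP in the gas phase came out 35.8 kcal/mol too low. For the step as a whole, the computed result is a reaction energy in electronic energy between the minima at the two ends of the path at ωB97M-V/def2-TZVP//B3LYP-D3(BJ)/def2-SVP in the gas phase that comes to -13.0 kcal/mol. At this level, the step runs further downhill than the nearly thermoneutral one that the forecaster expected.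

Let us go back to the geometry, bond by bond. Take the new bond between C8 and C1. The product end of the path has a C8-C1 distance of 1.54 Å at the product end of the path. The transition state has a C8-C1 distance of 2.33 Å at the transition state. The forecast of 2.14 Å for C8-C1 came out 0.19 Å too short.

Now for the bond in the three-membered ring. The reactant end of the path has a C4-C1 distance of 1.47 Å at the reactant end of the path. The transition state has a C4-C1 distance of 1.89 Å at the transition state. The forecast of 2.08 Å for C4-C1 came out 0.19 Å too long.

O5 gives us two further distances to write down. On the reactant side we find a C8-O5 distance of 1.42 Å at the reactant end of the path, and at the transition state a C8-O5 distance of 2.09 Å at the transition state. Its new partner shows a C4-O5 distance of 1.95 Å, and on the product side a C4-O5 distance of 1.40 Å at the product end of the path.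

We want electronic measures beside these distances, and they need their own convention: bond orders are Wiberg bond orders in the IAO basis and charges are IAO charges, at B3LYP-D3(BJ)/def2-SVP. We write the charges in pairs. The methylene carbon carries -0.07 e on C1 at the reactant end of the path, and then -0.22 e on C1 at the transition state. The oxygen carries -0.54 e on O5 at the reactant end of the path, and then -0.70 e on O5 at the transition state. C4 carries 0.20 e on C4 at the reactant end of the path, and then 0.39 e on C4 at the transition state. C8 carries 0.10 e on C8 at the reactant end of the path, and then 0.04 e on C8 at the transition state.

What about the bond orders on the four edges of the ring? The bond order of C8-C1 at the transition state, 0.32, and that of C4-O5, 0.33, are about the same. For the two breaking bonds, the bond order of C4-C1 at the transition state, 0.32, and that of C8-O5, 0.30, are about the same.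

How far has each edge come? C8-C1 stands at 31% of its change in bond order at the transition state, and C4-O5 stands at 31% of its change in bond order. C4-C1 stands at 69% of its change in bond order, and C8-O5 stands at 70% of its change in bond order. The four forming and breaking bonds have made 50% of their change in bond order on average, with a synchronicity of 0.75 at the transition state. As for the position of this saddle point along the path, the blind forecast that the transition state would be central holds: this is a central transition state.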